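`N1(c2cc(OC)c(OC)c(OC)c2)C([C:8](=[CH2:9])[C@H]1c1cc(O)c(OC)cc1)=O.C1CC[CH:7]CC1`

Which bonds around C7, C8 and C9 have to be made or broken in `N1(c2cc(OC)c(OC)c(OC)c2)C([C:8](=[CH2:9])[C@H]1c1cc(O)c(OC)cc1)=O.C1CC[CH:7]CC1>>c1(OC)ccc(cc1O)[C@H]1N(C(=O)[C:8]1[CH2:9][CH:7]1CCCCC1)c1cc(c(OC)c(OC)c1)OC`? C9-C7 forms, and no bond breaks. C9-C8 drops to a single bond. The drawing shows an attack of a carbon radical at the unsubstituted end of an alkene that bears a carbonyl group.

What sits on these atoms? The substrate holds a four-membered ring of one nitrogen and three carbons. C8 belongs to that ring, between the carbonyl carbon and a carbon that bears a phenyl ring with hydroxy and methoxy groups. C9 stands outside the ring and carries two hydrogens. The ring nitrogen bears a trimethoxyphenyl group. The cyclohexyl radical brings C7, a ring carbon with one hydrogen and the unpaired electron. In the product, the unpaired electron sits on C8, beside the carbonyl carbon.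

None of this gives a geometry or an energy, and each has to be established separately. What length does the alkene bond have in the reactant? The computation finds C9-C8 measuring 1.32 Å at the reactant end of the path. How far apart are C9 and C7 at the saddle, and how far has the alkene bond stretched there? The computed structure shows C9-C7 measuring 2.34 Å in the transition structure and C9-C8 at 1.34 Å at the saddle point. And what do the same two bonds look like on the product side? That structure has C9-C7 at 1.55 Å at the product end and C9-C8 at 1.47 Å at the path's end.

Now the energies: the scale is gas-phase electronic energy, from the two partners' complex. The neural network potential OrbMol v2 supplied the structures and energies. How high is the climb? This step has a 4.3 kcal/mol barrier. What remains to be known is the balance of the whole step, and the calculation puts it at a reaction energy of -25.3 kcal/mol, between the path's two minima. One conformer and arrangement of the partners was followed, and a lower one may exist. The potential approximates ωB97M-V in def2-TZVPD.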